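Start with what the drawings show. The first molecule is `Fc1ccc([C:7]([CH:3]=[CH2:9])=[CH2:5])cc1`: a chain of four carbons, C9, C3, C7 and C5, with double bonds at C9-C3 and C7-C5 and a fluorophenyl ring on C7. C7 bears the aryl group, C5 is the methylene end right beside it, and C9 is the other methylene end, attached to C3, which carries one hydrogen. The second molecule is `FC[CH:8]=[O:4]`: C8 bears a fluoromethyl group and one hydrogen, and it is double-bonded to O4.

C8 and O4 have to join the two methylene ends, and there are two ways to pair them. The para paths, exo para and endo para, close C9-C8 and C5-O4: `Fc1ccc([C:7]([CH:3]=[CH2:9])=[CH2:5])cc1.FC[CH:8]=[O:4]>>FC[C@@H:8]1[CH2:9][CH:3]=[C:7](c2ccc(F)cc2)[CH2:5][O:4]1`. The meta paths, endo meta and exo meta, close C5-C8 and C9-O4: `Fc1ccc([C:7]([CH:3]=[CH2:9])=[CH2:5])cc1.FC[CH:8]=[O:4]>>FC[C@@H:8]1[CH2:5][C:7](c2ccc(F)cc2)=[CH:3][CH2:9][O:4]1`. In either product C8, O4, C5, C7, C3 and C9 make up a ring of six atoms. C3-C7 rises to a double bond, while C9-C3, C7-C5 and C8-O4 each drop to a single bond. Within each pairing the same bonds form, and the two paths go by the names endo and exo.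

From these structures the forecaster reasoned that C8 would be the electron-poor end of the aldehyde and O4 the electron-rich end. It reasoned that the bond to C8 would form earlier and would carry the electronic decision. The forecaster thought that the aryl group on C7 would favour C5 as the partner of C8, since positive character developing at C7 would spread into the ring. The matched pairing should therefore be C5 with C8, the one of the meta paths. The forecaster argued that both para barriers would sit clearly higher. The forecaster judged that an endo shape would gain nothing electronically from the fluoromethyl group and would pay a small cost. The forecaster expected that the exo meta path would have the lowest barrier, with the endo meta path just above it, then exo para, then endo para.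

What follows is electronic energy at ωB97M-V/def2-TZVP on geometries from B3LYP-D3(BJ)/def2-SVP in the gas phase, with each barrier counted from the separated molecules, wherever nothing else is named. Now the four barriers. The blind forecast that the barriers would rise in the order the exo meta path, the endo meta path, the exo para path and the endo para path does not hold: in rising order of the barrier in electronic energy above the separated molecules at ωB97M-V/def2-TZVP//B3LYP-D3(BJ)/def2-SVP in the gas phase: the endo meta path, 19.3 kcal/mol; the endo para path, 21.3 kcal/mol, and the exo meta path, 21.5 kcal/mol, about the same; the exo para path, 23.1 kcal/mol.

Bond orders are Wiberg bond orders in the IAO basis, at B3LYP-D3(BJ)/def2-SVP. Take the four saddle points in turn. The new bonds stand at C9-C8 at 2.09 Å and C5-O4 at 2.03 Å at the transition state of the exo para path. C9-C8 has made 44% of its change in bond order, and C5-O4 has made 36% of its change in bond order. The next geometry has C5-C8 at 2.03 Å and C9-O4 at 2.10 Å at the transition state of the endo meta path. C5-C8 has made 48% of its change in bond order, and C9-O4 has made 32% of its change in bond order. Then comes C9-C8 at 2.05 Å and C5-O4 at 2.03 Å at the transition state of the endo para path. C9-C8 has made 46% of its change in bond order, and C5-O4 has made 37% of its change in bond order. The fourth structure carries C5-C8 at 2.00 Å and C9-O4 at 2.14 Å at the transition state of the exo meta path. C5-C8 has made 49% of its change in bond order, and C9-O4 has made 30% of its change in bond order.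

Setting the two endo paths side by side, the endo meta path is favoured over the endo para path, of the paths computed. The calculation has it that the barrier in electronic energy above the separated molecules at ωB97M-V/def2-TZVP//B3LYP-D3(BJ)/def2-SVP in the gas phase of the endo para path lies 2.0 kcal/mol above that of the endo meta path. Against the same reference, the barrier in electronic energy above the separated molecules at ωB97M-V/def2-TZVP//B3LYP-D3(BJ)/def2-SVP in the gas phase of the exo meta path lies 2.2 kcal/mol above that of the endo meta path. Likewise, the barrier in electronic energy above the separated molecules at ωB97M-V/def2-TZVP//B3LYP-D3(BJ)/def2-SVP in the gas phase of the exo para path lies 3.8 kcal/mol above that of the endo meta path.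

Where do the saddle points sit along their paths? The transition state of the exo para path is early, and the transition state of the endo meta path is early. The transition state of the endo para path is central, and the transition state of the exo meta path is early. On the balance between the two new bonds of the meta paths, at the transition state of the endo meta path, C9-O4 is less advanced than C5-C8. C5-C8 is further along than C9-O4 at the transition state of the exo meta path.

Then the products. In rising order of the reaction energy in electronic energy between the separate, relaxed molecules of the two sides at ωB97M-V/def2-TZVP//B3LYP-D3(BJ)/def2-SVP in the gas phase: the endo meta path, -31.3 kcal/mol, and the exo meta path, -31.3 kcal/mol, and the endo para path, -30.9 kcal/mol, and the exo para path, -30.9 kcal/mol, about the same.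

For later reference I note a barrier of 11.5 kcal/mol in electronic energy above the separated molecules at B3LYP-D3(BJ)/def2-SVP in the gas phase on the endo meta path, and beside it a barrier of 14.7 kcal/mol in electronic energy above the separated molecules at B3LYP-D3(BJ)/def2-SVP in the gas phase on the endo para path.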